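`CC(=O)[CH:1]=[N+:3]=[N-:4].CCS[CH:9]=[CH2:5]`

Two bonds have to be made, C1-C9 and N4-C5, in the step drawn as `CC(=O)[CH:1]=[N+:3]=[N-:4].CCS[CH:9]=[CH2:5]>>CCS[C@@H:9]1[C@@H:1](C(C)=O)[N:3]=[N:4][CH2:5]1`. The step drawn here, read from left to right, is a 1,3-dipolar cycloaddition of a diazo compound to an alkene. The diazo compound, `CC(=O)[CH:1]=[N+:3]=[N-:4]`, has C1 bonded to N3 and N3 bonded to N4, with a formal positive charge on N3 and a formal negative charge on N4; a carbonyl group and a hydrogen also sit on C1. The alkene, `CCS[CH:9]=[CH2:5]`, has an ethylthio group on C9, and C5 is a methylene end. C1 and N4 are the two ends of the diazo unit, C9 and C5 the two ends of the alkene, and the new bonds join these ends pairwise. N3 stands between C1 and N4 and takes on no new partner. C1-N3 drops to a single bond, and C9-C5 drops to a single bond. In the drawn product, `CCS[C@@H:9]1[C@@H:1](C(C)=O)[N:3]=[N:4][CH2:5]1`, C1 keeps its carbonyl group, C9 keeps its sulfur substituent, and a five-membered ring runs through C1, N3, N4, C5 and C9.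

What the drawing leaves open is where along the path the transition state comes and what climb it costs. Two conventions are needed to follow the path. The setting, unless another is named: electronic energy, B3LYP-D3(BJ)/def2-SVP, the gas phase, with a barrier measured from the complex of the two partners. By bond order is meant the Wiberg bond order in the IAO basis.

With the eye on C1-C9 and N4-C5, at 2% of the stretch of the path in which the bonds change, the electronic energy at B3LYP-D3(BJ)/def2-SVP in the gas phase is 12.3 kcal/mol above the complex of the two partners, with C1-C9 at 2.67 Å (bond order 0.05), N4-C5 at 2.52 Å (0.06). Where does the transition state lie? The transition state is reached at 42% of the stretch of the path in which the bonds change. How early or late is it when judged by the bond orders? Early or late is judged here by the bond orders: on average the two forming bonds have come 37% of their way at the transition state (early under 40%, late over 60%), which makes it early; the place on the way, in per cent of the stretch, is a second measure. At the transition state the reacting atoms form a ring of five atoms, and the carbonyl group on C1 is s-trans, with its oxygen on the side of its bond to C1 away from the double bond C1-N3. How high is the barrier? The calculation gives a barrier of 24.3 kcal/mol at B3LYP-D3(BJ)/def2-SVP in the gas phase, in electronic energy, above the complex of the two partners. Right beside it stands a barrier of 25.6 kcal/mol at ωB97M-V/def2-TZVP//B3LYP-D3(BJ)/def2-SVP in the gas phase, in electronic energy, above the complex of the two partners. The path has a single stage.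

Returning to C1-C9 and N4-C5, at 73% of the stretch of the path in which the bonds change, the electronic energy at B3LYP-D3(BJ)/def2-SVP in the gas phase is 11.6 kcal/mol above the complex of the two partners, with C1-C9 at 1.92 Å (bond order 0.73), N4-C5 at 1.82 Å (0.77). At 73% of that stretch the path is not yet at its end: the energy there lies 28.3 kcal/mol above the minimum at the product end of the path. The step carries a reaction energy of -16.7 kcal/mol at B3LYP-D3(BJ)/def2-SVP in the gas phase, in electronic energy, between the minima at the two ends of the path. B3LYP-D3(BJ)/def2-SVP puts this step's reaction energy too high: on the same geometries ωB97M-V/def2-TZVP gives -26.0 kcal/mol.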